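`F[C:5]1=[C:4](Cl)[C@@H:7]2CC[C@H:2]1[C:8]2=[O:3]`

A fluorine atom on C5 and a chlorine atom on C4 stand next to the two carbons that lose the carbonyl group in `F[C:5]1=[C:4](Cl)[C@@H:7]2CC[C@H:2]1[C:8]2=[O:3]>>[O+:3]#[C-:8].F[C:5]1=[CH:2]CC[CH:7]=[C:4]1Cl`.

The step drawn here, read from left to right, is a cheletropic loss of carbon monoxide from a cyclic ketone to a diene.

What is the molecule on the left? The ketone `[O:3]=[C:8]1[C@H:7]2CC[C@@H:2]1[C:5](F)=[C:4]2Cl` is bicyclic, with C2 and C7 as its bridgeheads, each carrying one hydrogen. Three bridges join these two atoms: the carbonyl carbon C8 alone, the doubly bonded pair C5 and C4, and two methylene groups. C2 is bonded to C5, and C7 is bonded to C4. Beyond the two bridgeheads, C8 is bonded only to O3.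

What stands on the right? There are two molecules. One is carbon monoxide, `[C-:8]#[O+:3]`, with a formal negative charge on C8 and a formal positive charge on O3. The other is the diene `F[C:5]1=[CH:2]CC[CH:7]=[C:4]1Cl`, a six-membered ring of C2, C5, C4, C7 and the two methylene groups.

Which bonds are gone, and which are new? C2-C8 breaks and C7-C8 breaks. No bond joins two atoms that were apart on the left. C2-C5 rises to a double bond, and C4-C7 rises to a double bond. C5-C4 drops to a single bond. C8-O3 rises to a triple bond.

Each reaction energy is taken between the separate, relaxed molecules of the two sides; electronic energies in the gas phase are used throughout; the geometries come from B3LYP-D3(BJ)/def2-SVP and stay the same at both levels. This step's reaction energy reads 8.1 kcal/mol at B3LYP-D3(BJ)/def2-SVP and 2.3 kcal/mol at B3LYP-D3(BJ)/def2-TZVP, a shift of -5.8 kcal/mol. In this class, with 454 steps counted, the median shift is -6.3 kcal/mol, with eight of ten between -6.9 kcal/mol and -5.6 kcal/mol; this step is among those counted and lies inside that span. Given a further step of the class, the reaction energy at B3LYP-D3(BJ)/def2-TZVP is estimated as the one at B3LYP-D3(BJ)/def2-SVP less 6.3 kcal/mol; 0.7 kcal/mol is the margin, as far as that span reaches from the median; it is the shift's spread that the margin measures: how near either level comes to the true value is another matter. Worked on this step, 8.1 kcal/mol less 6.3 kcal/mol makes 1.8 kcal/mol; the value computed at B3LYP-D3(BJ)/def2-TZVP is 2.3 kcal/mol; the two values lie 0.5 kcal/mol apart, inside the margin.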